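The reactant `C/[N:3]=[N:1]/[CH:6]=[C:7]=O` is an open chain. A methyl group sits on N3, N3 is doubly bonded to N1, and N1 is singly bonded to C6, a carbon that carries one hydrogen. C6 is doubly bonded to C7, and C7 bears a doubly bonded oxygen, so C7 is the middle atom of a cumulated pair of double bonds. The product `C[N:3]1[N:1]=[CH:6][C:7]1=O` is a ring of four atoms in which the methyl group still sits on N3 and the oxygen still sits on C7. Reading one drawing against the other gives the changes. N3-C7 forms. C6-C7 drops to a single bond. C6-N1 rises to a double bond. N1-N3 drops to a single bond. At the transition state the reacting atoms form a ring of four atoms.

From the structures alone, the forecaster reasoned that N3 would attack C7 with its lone pair. It reasoned that the bond could form without the twisting of a true electrocyclic closure, and that this would make the closure easier than that of a hydrocarbon diene. Against this, the forecaster argued that the small ring of the product would be costly, and that the cumulated system would give up its stabilisation. The barrier was therefore expected to be moderate and not small. The forecaster thought that the cost of the ring would be paid when the new bond is almost complete, so the transition state should be late. Bond formation and rehybridisation were expected to proceed in a single continuous motion, so the path should run in one stage.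

The path is now followed from the reactant end, with two conventions fixed beforehand: barriers are counted from the minimum at the reactant end of the path; unless something else is named they are given in electronic energy, in the gas phase, at B3LYP-D3(BJ)/def2-SVP, and bond orders are Wiberg bond orders in the IAO basis. The quantity to watch is the contact between the methyl-bearing nitrogen and the carbon that carries the oxygen. On the reactant side of the summit, 23% into the stretch of the path in which the bonds change, the electronic energy at B3LYP-D3(BJ)/def2-SVP in the gas phase stands at 9.6 kcal/mol above the minimum at the reactant end of the path; N3-C7 is 2.17 Å long (bond order 0.24). What is the height of the summit? The calculation finds a barrier of 14.0 kcal/mol in electronic energy above the minimum at the reactant end of the path at B3LYP-D3(BJ)/def2-SVP in the gas phase. A single-point energy on the same geometries yields a barrier of 16.5 kcal/mol in electronic energy above the minimum at the reactant end of the path at ωB97M-V/def2-TZVP//B3LYP-D3(BJ)/def2-SVP in the gas phase. As to the height, the blind forecast of 23.0 kcal/mol for the barrier in electronic energy above the minimum at the reactant end of the path at B3LYP-D3(BJ)/def2-SVP in the gas phase lies 9.0 kcal/mol over the calculated value. The next place to look is on the product side of the summit, where the same contact is read again: 74% into the stretch of the path in which the bonds change, the electronic energy at B3LYP-D3(BJ)/def2-SVP in the gas phase stands at 12.4 kcal/mol above the minimum at the reactant end of the path; N3-C7 is 1.71 Å long (bond order 0.69). Where on this stretch does the summit stand? The transition state lies at 57% of the stretch of the path in which the bonds change. Concerning its position, the blind forecast that the transition state would be late does not hold: judged by how far the bond changes have come, the transition state is central. The forecast that the path would run in one stage holds: along the path the bonds change in one stage.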